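The drawing `O=[C:8]=[CH:5]F.C1C[CH:7]=[CH:1]1>>O=[C:8]1[C@@H:5](F)[C@H:7]2CC[C@@H:1]12` puts a fluorine on C5, right next to the carbonyl carbon C8. As drawn, from left to right, this step is a [2+2] cycloaddition of a ketene with an alkene to a cyclobutanone. Reading this as a synthetic chemist, I start with the two molecules on the left. Fluoroketene, `O=[C:8]=[CH:5]F`, is an open chain with C5 carrying one hydrogen beside its halogen. Cyclobutene, `[CH:7]1=[CH:1]CC1`, is a four-membered ring with one double bond. That double bond joins C1 and C7, and each of these carbons carries one hydrogen and no other substituent. The right side holds one molecule, the bicyclic ketone `O=[C:8]1[C@@H:5](F)[C@H:7]2CC[C@@H:1]12`, built from two four-membered rings that share one bond. Two bonds form in this step. C5-C7 forms between the outer carbon of the ketene and one alkene carbon. C8-C1 forms between the carbonyl carbon and the other alkene carbon. Nothing comes apart completely: C5-C8 drops to a single bond, and C1-C7 drops to a single bond. The product is drawn with defined stereocentres at C5, C7 and C1. For both reaction energies the reactant side's energy is taken off the product side's: a difference between the separate, relaxed molecules of the two sides; energies, geometries and harmonic frequencies alike come from B3LYP-D3(BJ)/def2-SVP, gas phase; throughout this class two molecules become one. This step's reaction energy: -46.3 kcal/mol in electronic energy, -41.7 kcal/mol with zero-point energy; the correction is +4.6 kcal/mol. Zero-point energy is what vibrations hold even at absolute zero; where two molecules join, part of their translation and rotation turns into new vibrations, which add to the product side's zero-point energy. Over all 22,029 computed steps in which two molecules become one, whatever their class, none larger than 28 non-hydrogen atoms, the corrections have their median at +4.5 kcal/mol; +3.4 kcal/mol to +5.6 kcal/mol holds four in five; so a step of no known class is estimated by its electronic reaction energy plus 4.5 kcal/mol, with 1.1 kcal/mol as the margin. That count is mostly of cycloadditions, though, and a whole class of any kind can lie outside its margin. Narrowed to this class (85 counted steps) the median correction is +4.1 kcal/mol and four in five fall between +3.5 kcal/mol and +5.0 kcal/mol; this step lies inside that range. On a further step of the class the estimate of the reaction energy with zero-point energy is its electronic reaction energy plus 4.1 kcal/mol, give or take 0.9 kcal/mol, that range's farthest reach from its median; both margins are on the correction between the two kinds of energy, neither on the level's own error. On this step, by the count of molecules alone, -46.3 kcal/mol plus 4.5 kcal/mol gives -41.8 kcal/mol, 0.1 kcal/mol from the computed -41.7 kcal/mol: inside the count's margin of 1.1 kcal/mol. With the class known, -46.3 kcal/mol plus 4.1 kcal/mol comes to -42.2 kcal/mol, which leaves 0.5 kcal/mol to the computed -41.7 kcal/mol, inside the class's margin of 0.9 kcal/mol; the nearer estimate is the coarser one.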